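In `O=C1CC/[N+:1](=[CH:6]/C2CC2)[N-:5]1.N#CC[N:8]=[CH2:7]>>N#CC[N:8]1[C@H:6](C2CC2)[N:1]2CCC(=O)[N:5]2[CH2:7]1`, two bonds have to be made, C6-N8 and N5-C7, while C6-N1 drops to a single bond and N8-C7 drops to a single bond. As drawn, from left to right, this step is a 1,3-dipolar cycloaddition of an azomethine imine to an imine. In `O=C1CC/[N+:1](=[CH:6]/C2CC2)[N-:5]1`, N1 carries a positive formal charge and N5 a negative one, N5 is bonded to the ring's carbonyl carbon, and the cyclopropyl group stands on C6. In `[CH2:7]=[N:8]CC#N`, C7 is the methylene end and N8 bears the cyanomethyl group. The new bonds link C6 to N8 and C7 to N5. The product `N#CCN1CN2C(=O)CCN2[C@H]1C1CC1` holds a new five-membered ring fused to the old one. The transition state treated here has the exo shape.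

How high is the barrier of this step? From which starting point is it counted, and what does the same saddle point give at other levels of theory? Energies are given in electronic energy at ωB97M-V/def2-TZVP//B3LYP-D3(BJ)/def2-SVP in the gas phase and a barrier is counted from the separated molecules, unless something else is named. For the separated molecules as the zero, the calculation gives a barrier that comes to 11.2 kcal/mol above the separated molecules, in electronic energy at ωB97M-V/def2-TZVP//B3LYP-D3(BJ)/def2-SVP in the gas phase.

The two partners also form a complex at the reactant end of the path, and this minimum is a second starting point. The same saddle point then has a barrier that comes to 22.5 kcal/mol above the complex of the two partners, in electronic energy at ωB97M-V/def2-TZVP//B3LYP-D3(BJ)/def2-SVP in the gas phase. For the two zeros side by side, counted from the complex of the two partners the barrier in electronic energy at B3LYP-D3(BJ)/def2-SVP in the gas phase is 13.0 kcal/mol higher than counted from the separated molecules. Keep basis-set superposition in mind: with a double-zeta basis, partners that sit close use each other's basis functions, so the complex and the saddle point both come out a few kcal/mol too low relative to the separated molecules.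

What happens to the barrier when the geometries stay and the level of theory changes? Set side by side, on the geometries optimised at B3LYP-D3(BJ)/def2-SVP, the saddle point's and those of the minima on both sides, the barrier in electronic energy above the separated molecules in the gas phase comes to 8.3 kcal/mol at B3LYP-D3(BJ)/def2-SVP, 8.5 kcal/mol at B3LYP-D3(BJ)/6-31G(d), 10.1 kcal/mol at M06-2X/6-311+G(d,p), 12.7 kcal/mol at M06-2X/def2-TZVP and 11.2 kcal/mol at ωB97M-V/def2-TZVP. How far does each result stand from the level of the geometries? For the first level in the row, with B3LYP-D3(BJ)/def2-SVP as the reference, B3LYP-D3(BJ)/6-31G(d)//B3LYP-D3(BJ)/def2-SVP moves the barrier, counted from the separated molecules, by no more than 0.2 kcal/mol, in electronic energy in the gas phase: the two values count as about the same. For the next level, with B3LYP-D3(BJ)/def2-SVP as the reference, M06-2X/6-311+G(d,p)//B3LYP-D3(BJ)/def2-SVP gives a barrier, counted from the separated molecules, that is 1.8 kcal/mol higher, in electronic energy in the gas phase. For the level behind it, with B3LYP-D3(BJ)/def2-SVP as the reference, M06-2X/def2-TZVP//B3LYP-D3(BJ)/def2-SVP gives a barrier, counted from the separated molecules, that is 4.4 kcal/mol higher, in electronic energy in the gas phase.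

Where does the step lead once both new bonds stand? The step has a reaction energy of -23.4 kcal/mol between the minima at the two ends of the path, in electronic energy at ωB97M-V/def2-TZVP//B3LYP-D3(BJ)/def2-SVP in the gas phase. The path shows a reaction energy of -18.8 kcal/mol between the minima at the two ends of the path, in electronic energy at B3LYP-D3(BJ)/def2-SVP in the gas phase.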